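Which bonds have to change in `O=c1o[cH:3][cH:6][cH:8][cH:5]1.CCOC(=O)/[CH:4]=[CH:9]/C>>CCOC(=O)[C@H:4]1[C@H:3]2OC(=O)[C@H:5]([CH:8]=[CH:6]2)[C@@H:9]1C`, and how far does its barrier depend on the kind of calculation?

Two bonds have to be made, C5-C9 and C3-C4, and three drawn double bonds have to give way to them. As drawn, from left to right, this step is a Diels-Alder reaction of a 2-pyrone with an alkene. Let us go through the drawing patiently, one molecule at a time. The ring partner `O=c1o[cH:3][cH:6][cH:8][cH:5]1` is a six-membered ring of one oxygen and five carbons. Its ring oxygen is bonded to C3 and to the carbonyl carbon, and the carbonyl carbon is also bonded to C5. The chain from C3 to C5 runs through C6 and C8, with C6-C3 and C5-C8 drawn double and C8-C6 drawn single; each of these four carbons bears one hydrogen. The alkene `CCOC(=O)/[CH:4]=[CH:9]/C` is an ethyl ester with its double bond C9-C4 drawn trans. C4 bears the ester group and one hydrogen, and C9 bears the methyl group and one hydrogen. As the new bonds close, C6-C3, C5-C8 and C9-C4 each drop to a single bond, and C8-C6 rises to a double bond. What is new in the product `CCOC(=O)[C@H:4]1[C@H:3]2OC(=O)[C@H:5]([CH:8]=[CH:6]2)[C@@H:9]1C` is a six-membered carbon ring, C3, C4, C9, C5, C8 and C6, spanned between C3 and C5 by the ring oxygen and the carbonyl carbon. Each reacting atom now has four single bonds: C3 carries the ring oxygen, C5 the carbonyl carbon, C4 the ester group and C9 the methyl group, and each of them keeps one hydrogen.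

Gas phase, electronic energies, barriers from the separated molecules; the geometries come from B3LYP-D3(BJ)/def2-SVP. 27.3 kcal/mol at B3LYP/def2-SVP, 13.8 kcal/mol at B3LYP-D3(BJ)/def2-SVP: this step's barrier moves by -13.5 kcal/mol between the two. Among the 180 steps of its class computed alike the median move is -12.4 kcal/mol; between -13.5 kcal/mol and -11.0 kcal/mol lie eight of ten: this step lies at the lower edge of that span. What carries over to a next step computed alike is the barrier at B3LYP/def2-SVP plus the class's median, with an allowance of 1.4 kcal/mol, as an estimate of the barrier at B3LYP-D3(BJ)/def2-SVP: it held in eight of ten or more of these steps. If nothing is added, this step's barrier at B3LYP/def2-SVP is 13.5 kcal/mol off the one at B3LYP-D3(BJ)/def2-SVP; with the median added the sum reads 14.9 kcal/mol and misses by 1.1 kcal/mol: within the allowance. This step belongs to the 180 steps counted.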